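What is "the barrier" of this step, when one saddle point can carry several numbers?

Start with the drawing, before any energy: `O=C1CC[N+:6](=[CH2:7])[N-:3]1.C[C:9]#[C:2]c1c(F)c(F)c(F)c(F)c1F>>C[C:9]1=[C:2](c2c(F)c(F)c(F)c(F)c2F)[CH2:7][N:6]2CCC(=O)[N:3]21`. In the first reactant, the methylene carbon C7 is double-bonded to N6, which bears the positive charge. N6 is bonded to N3, which bears the negative charge and stands next to the carbonyl carbon of the five-membered ring. In the second reactant, C9 carries a methyl group and C2 carries a pentafluorophenyl group. Two bonds form, C7-C2 and N3-C9. They close a new five-membered ring on the old one. C7-N6 drops to a single bond, and C2-C9 goes from a triple bond in the drawing of the reactant to a double bond in the drawing of the product. As drawn, from left to right, this step is a 1,3-dipolar cycloaddition of an azomethine imine to an alkyne.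

What could one say from these structures alone? The forecaster reasoned that the carbonyl beside N3 would draw off the negative charge and leave N3 less nucleophilic than in an open azomethine imine. The forecaster judged that an internal alkyne would be harder to reach than a terminal one. It concluded that the barrier would stand somewhat above that of the simplest pairings of dipole and alkyne. The forecaster argued that a triple bond and the pi system of the dipole would be traded for two new sigma bonds and a carbon-carbon double bond. It expected some of the delocalization of the dipole to be lost, but it expected the step to stay exothermic.

Now for your question, and one convention comes in here: here the level is ωB97M-V/def2-TZVP//B3LYP-D3(BJ)/def2-SVP in the gas phase, energies are told in electronic energy and a barrier is measured from the complex of the two partners, save where something else is named. The saddle point stands at a barrier of 17.5 kcal/mol above the complex of the two partners, in electronic energy at ωB97M-V/def2-TZVP//B3LYP-D3(BJ)/def2-SVP in the gas phase. On that height, the blind forecast of 18.0 kcal/mol for the barrier in electronic energy above the complex of the two partners at ωB97M-V/def2-TZVP//B3LYP-D3(BJ)/def2-SVP in the gas phase came out 0.5 kcal/mol too high, which counts as a hit.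

Every other number you will meet belongs to this one saddle point and this one complex, counted in a different kind of energy. Zero-point energy comes in with a barrier of 17.6 kcal/mol above the complex of the two partners, in electronic energy with zero-point energy at ωB97M-V/def2-TZVP//B3LYP-D3(BJ)/def2-SVP in the gas phase. The enthalpy of activation is the heat that must go in at constant pressure to carry the complex up to the saddle point. The calculation then arrives at a barrier of 16.8 kcal/mol above the complex of the two partners, in enthalpy at ωB97M-V/def2-TZVP//B3LYP-D3(BJ)/def2-SVP in the gas phase. The next kind brings a barrier of 18.9 kcal/mol above the complex of the two partners, in free energy (harmonic, 1 atm) at ωB97M-V/def2-TZVP//B3LYP-D3(BJ)/def2-SVP in the gas phase. A different treatment of the low modes leads to a barrier of 18.4 kcal/mol above the complex of the two partners, in free energy (low modes after Grimme, 1 atm) at ωB97M-V/def2-TZVP//B3LYP-D3(BJ)/def2-SVP in the gas phase. The standard state comes in at the end, with a barrier of 18.9 kcal/mol above the complex of the two partners, in free energy (harmonic, 1 M) at ωB97M-V/def2-TZVP//B3LYP-D3(BJ)/def2-SVP in the gas phase and then a barrier of 18.4 kcal/mol above the complex of the two partners, in free energy (low modes after Grimme, 1 M) at ωB97M-V/def2-TZVP//B3LYP-D3(BJ)/def2-SVP in the gas phase.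

Now follow the path down to the product, `CC1=C(c2c(F)c(F)c(F)c(F)c2F)CN2CCC(=O)N12`. The geometry calculation yields a reaction energy that comes to -48.8 kcal/mol between the minima at the two ends of the path, in electronic energy at B3LYP-D3(BJ)/def2-SVP in the gas phase. The step ends with a reaction energy that comes to -50.7 kcal/mol between the minima at the two ends of the path, in electronic energy at ωB97M-V/def2-TZVP//B3LYP-D3(BJ)/def2-SVP in the gas phase. The blind forecast of -45.0 kcal/mol for the reaction energy in electronic energy between the minima at the two ends of the path at ωB97M-V/def2-TZVP//B3LYP-D3(BJ)/def2-SVP in the gas phase came out 5.7 kcal/mol too high.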